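Look first at what sits around the reacting atoms in `N#Cc1cccc([C@H:6]([C:4]#[CH:8])[O:1][CH:9]=[CH2:3])c1`. C6 carries three things: an aryl ring with a cyano group in the meta position, the alkyne C4-C8, and the ether oxygen O1. O1 in turn is joined to the vinyl group, C9 and its methylene end C3. Which bonds must change to reach `N#Cc1cccc([CH:6]=[C:4]=[CH:8][CH2:3][CH:9]=[O:1])c1`? O1-C6 breaks and C3-C8 forms. C9-O1 rises to a double bond, the aldehyde, and C6-C4 rises to a double bond. C3-C9 drops to a single bond, and C4-C8 drops from a triple to a double bond. At the saddle point the reacting atoms form a ring of six atoms.

How high would you put the climb from the structures alone? The forecaster reasoned that vinyl ethers shifting in this way share a common barrier height. It thought that bending a linear alkyne toward an allene should cost something extra. The forecaster argued that C6 would take on some positive character as its oxygen leaves, and that the cyano-bearing ring should disfavour this slightly. It reasoned that the oxygen-fed vinyl end and the benzylic position would soften the cost again. For the reaction energy, the forecaster thought that gaining a carbonyl group should pay clearly, and that alkyne to allene should be about neutral.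

Now we need an energy, and with it a convention: energies are given in electronic energy at ωB97M-V/def2-TZVP//B3LYP-D3(BJ)/def2-SVP in the gas phase, unless something else is named, and a barrier is counted from the reactant at its lowest located minimum. For this saddle point the calculation finds a barrier of 30.0 kcal/mol in electronic energy above the reactant at its lowest located minimum at ωB97M-V/def2-TZVP//B3LYP-D3(BJ)/def2-SVP in the gas phase. On the height of the climb, the blind forecast of 32.0 kcal/mol for the barrier in electronic energy above the reactant at its lowest located minimum at ωB97M-V/def2-TZVP//B3LYP-D3(BJ)/def2-SVP in the gas phase lies 2.0 kcal/mol over the calculated value and counts as a hit. The blind forecast of -15.0 kcal/mol for the reaction energy in electronic energy between the separate, relaxed molecules of the two sides at ωB97M-V/def2-TZVP//B3LYP-D3(BJ)/def2-SVP in the gas phase lies 11.3 kcal/mol over the calculated value.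

What else can you call the barrier of this same saddle point? Walk through the kinds of energy one by one. With the vibrations' ground level included you get a barrier of 28.3 kcal/mol in electronic energy with zero-point energy above the reactant at its lowest located minimum at ωB97M-V/def2-TZVP//B3LYP-D3(BJ)/def2-SVP in the gas phase. Next, going from electronic energy to enthalpy at B3LYP-D3(BJ)/def2-SVP in the gas phase lowers the barrier, counted from the reactant at its lowest located minimum, by 2.0 kcal/mol. The harmonic treatment at the gas standard state yields a barrier of 28.6 kcal/mol in free energy (harmonic, 1 atm) above the reactant at its lowest located minimum at ωB97M-V/def2-TZVP//B3LYP-D3(BJ)/def2-SVP in the gas phase.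

What is the treatment of low modes after Grimme? Each vibration's entropy is placed between that of a harmonic oscillator and that of a free rotor, closer to the rotor the softer the vibration is, while zero-point energy and enthalpy stay harmonic. Treated that way, the step has a barrier of 28.6 kcal/mol in free energy (low modes after Grimme, 1 atm) above the reactant at its lowest located minimum at ωB97M-V/def2-TZVP//B3LYP-D3(BJ)/def2-SVP in the gas phase. The remaining choice is the standard state, and there the computed value is a barrier of 28.6 kcal/mol in free energy (harmonic, 1 M) above the reactant at its lowest located minimum at ωB97M-V/def2-TZVP//B3LYP-D3(BJ)/def2-SVP in the gas phase.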